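In `C[S@](=O)[CH2:4][CH2:3][O:5][C:2](C)=[O:8]>>C[C:2]([OH:8])=[O:5].C[S@](=O)[CH:4]=[CH2:3]`, H4-O8 has to be made, while H4-C4 and C3-O5 have to be broken. As drawn, from left to right, this step is an ester pyrolysis (syn elimination of an acid from a carboxylic or carbonic ester). The reactant is an acetate ester: its acetyl carbon C2 carries a methyl group, the carbonyl oxygen O8 and the ester oxygen O5, and O5 is joined to the methylene carbon C3 of a two-carbon chain. The neighbouring carbon C4 carries H4, a second hydrogen and the sulfur of a methyl sulfoxide. Two molecules stand on the product side. One is acetic acid, in which H4 has passed from C4 to O8, O8 is the hydroxyl oxygen and O5 is the carbonyl oxygen; O5-C2 rises to a double bond and C2-O8 drops to a single bond. The other is methyl vinyl sulfoxide, in which C4-C3 rises to a double bond, C3 is a terminal methylene carbon and C4 carries the sulfur and one hydrogen. A reaction energy is the difference between the separate, relaxed molecules of the two sides; only the level of the energy changes: the geometries are those of B3LYP-D3(BJ)/def2-SVP; electronic energies in the gas phase are used throughout. For this step the calculation gives a reaction energy of 16.0 kcal/mol at B3LYP/def2-SVP and of 22.1 kcal/mol at B3LYP-D3(BJ)/def2-SVP; the shift is +6.1 kcal/mol. For this class (220 counted steps), the shift has a median of +4.8 kcal/mol, eight of ten from +3.9 kcal/mol to +6.5 kcal/mol; this step, one of those counted, lies inside that span. For a further step of this class, its reaction energy at B3LYP/def2-SVP plus 4.8 kcal/mol stands for the one at B3LYP-D3(BJ)/def2-SVP, allowing 1.7 kcal/mol, that span's farthest reach from its median; the margin tells how well the one level can stand in for the other in this class, not how accurate either is. Worked on this step, 16.0 kcal/mol plus 4.8 kcal/mol makes 20.8 kcal/mol; the calculation at B3LYP-D3(BJ)/def2-SVP has 22.1 kcal/mol, a gap of 1.3 kcal/mol, inside the margin.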